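`C[Si:5](C)(C)[C@@H:3]1[CH:4]=[CH:8][CH:9]=[C:7]1F>>C[Si:5](C)(C)[C:7]1(F)[CH:3]=[CH:4][CH:8]=[CH:9]1`

`C[Si:5](C)(C)[C@H:3]1[CH:4]=[CH:8][CH:9]=[C:7]1[N+](=O)[O-]>>C[Si:5](C)(C)[C:7]1([N+](=O)[O-])[CH:3]=[CH:4][CH:8]=[CH:9]1`

Each of the two reactions drawn here, read from left to right, is a [1,5]-sigmatropic shift of a silyl group around a cyclopentadiene ring.

One group separates these two structures: C7 carries a fluorine atom in the fluoro member and a nitro group, bonded through its nitrogen, in the nitro member. Each starting molecule is a five-membered carbon ring with a trimethylsilyl group on C3, a ring carbon that also carries a hydrogen. Going round the ring from C3, you meet C4, C8, C9 and C7, and C7 is bonded back to C3. The double bonds are drawn at C8-C4 and C7-C9. Nothing comes in from outside: each reaction is one molecule rearranging, so the product holds the same atoms as the starting material. In both members, Si5-C7 forms and Si5-C3 breaks. In the ring, C3-C4 rises to a double bond, C9-C8 rises to a double bond, C7-C9 drops to a single bond and C8-C4 drops to a single bond. The changed group stands directly on a reacting atom: C7 gains the bond to silicon, and it is the ring neighbour of C3, the atom that gives silicon up. Each product is again a five-membered ring, now with the trimethylsilyl group and the changed group both on C7, and a hydrogen alone on C3.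

Which barrier is the lower is said only for gaps over 1.0 kcal/mol; one set of geometries, from B3LYP-D3(BJ)/def2-SVP, serves both kinds of energy, and the harmonic frequencies come from there too; every barrier below is computed at B3LYP-D3(BJ)/def2-SVP in the gas phase; for either member a barrier is the height above the reactant at its lowest located minimum; for the free energies every molecule counts as an ideal gas at 1 atm and 298.15 K.

In electronic energy the calculation gives 20.2 kcal/mol for the fluoro member and 15.8 kcal/mol for the nitro member: the two lie 4.4 kcal/mol apart, and the nitro member has the lower barrier.

The fluoro member's barrier stands at 20.7 kcal/mol and the nitro member's at 16.9 kcal/mol in free energy; the gap is 3.8 kcal/mol, and the lower barrier is the nitro member's.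

The change from electronic energy to free energy moves the fluoro member's barrier by +0.5 kcal/mol and the nitro member's by +1.1 kcal/mol; the gap, the nitro member's barrier less the fluoro member's, goes from -4.4 kcal/mol to -3.8 kcal/mol: a move of 0.6 kcal/mol.

Across 132 counted pairs of 107 reactions in this class, barriers move by 0.5 kcal/mol in the median, gaps by 0.3 kcal/mol, each taken without its sign; in eight of ten pairs the gap moves by 0.6 kcal/mol at most; 98 of the pairs have a gap that is called in electronic energy: in free energy the order is kept in 93 of these, turned round in none and too close to call in 5; the count takes in this pair too.

If a further pair of this class is in question, take the gap in electronic energy as the estimate of the gap in free energy, usually to within 0.6 kcal/mol; against a gap's 0.3 kcal/mol, a barrier's own median move is 0.5 kcal/mol: more, but not twice as much; these numbers are on the change of the kind of energy alone, not on how true the harmonic treatment is.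

Worked on this pair: a move of 0.6 kcal/mol, within the allowance of 0.6 kcal/mol; the nitro member has the lower barrier in electronic energy and in free energy alike: the order holds.

How often such an estimate holds was counted on some computed cases of the class; for further cases it may hold less often.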